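How high is the barrier of the step `O=c1o[cH:4][cH:6][cH:9][cH:7]1.COC(=O)[C:5](Cl)=[CH2:3]>>COC(=O)[C@@:5]1(Cl)[C@H:7]2C(=O)O[C@H:4]([CH:6]=[CH:9]2)[CH2:3]1`, and on what does that number depend?

In the six-membered ring of the first reactant, C4 is bonded to the ring oxygen, C7 is bonded to the carbon of the ring carbonyl group, and C6 and C9 link C4 to C7. On the alkene, C5 carries the chlorine and the ester group, while C3 is the methylene end. As drawn, from left to right, this step is a Diels-Alder reaction of a 2-pyrone with an alkene. Two bonds form, C7-C5 and C4-C3. Among the other bonds, C5-C3, C4-C6 and C7-C9 drop to single bonds and C9-C6 rises to a double bond.

The forecaster reasoned that the ring must give up some delocalization to react, and it thought that this should raise the barrier. The forecaster judged that the ester group should activate the alkene strongly and that the chlorine should polarize it further. The forecaster expected a clearly favourable reaction energy. It reasoned that two sigma bonds in place of two pi bonds should release much energy, but it thought that the lost stabilization of the ring and the new bridged lactone should take back a fair share.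

The setting, unless another is named: electronic energy, ωB97M-V/def2-TZVP//B3LYP-D3(BJ)/def2-SVP, the gas phase, with a barrier measured from the separated molecules. The calculation gives a barrier that comes to 18.9 kcal/mol above the separated molecules, in electronic energy at ωB97M-V/def2-TZVP//B3LYP-D3(BJ)/def2-SVP in the gas phase. The blind forecast of 22.0 kcal/mol for the barrier in electronic energy above the separated molecules at ωB97M-V/def2-TZVP//B3LYP-D3(BJ)/def2-SVP in the gas phase came out 3.1 kcal/mol too high.

This electronic figure is one kind of energy among several. Zero-point energy comes next, with a barrier that comes to 20.1 kcal/mol above the separated molecules, in electronic energy with zero-point energy at ωB97M-V/def2-TZVP//B3LYP-D3(BJ)/def2-SVP in the gas phase. Enthalpy brings a barrier that comes to 19.6 kcal/mol above the separated molecules, in enthalpy at ωB97M-V/def2-TZVP//B3LYP-D3(BJ)/def2-SVP in the gas phase. The free energy of activation is the difference in free energy between the saddle point and the separated molecules in a chosen standard state. Its plain harmonic form yields a barrier that comes to 34.2 kcal/mol above the separated molecules, in free energy (harmonic, 1 atm) at ωB97M-V/def2-TZVP//B3LYP-D3(BJ)/def2-SVP in the gas phase. With the low modes treated separately, the step shows a barrier that comes to 34.4 kcal/mol above the separated molecules, in free energy (low modes after Grimme, 1 atm) at ωB97M-V/def2-TZVP//B3LYP-D3(BJ)/def2-SVP in the gas phase. The standard state is the remaining choice, and the low-mode treatment then gives a barrier that comes to 32.5 kcal/mol above the separated molecules, in free energy (low modes after Grimme, 1 M) at ωB97M-V/def2-TZVP//B3LYP-D3(BJ)/def2-SVP in the gas phase.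

The method can be varied too, while the geometries stay fixed. Level after level on the same structures (the saddle point and the minima on both sides, from B3LYP-D3(BJ)/def2-SVP), the barrier in electronic energy above the separated molecules in the gas phase reads 12.7 kcal/mol at B3LYP-D3(BJ)/def2-SVP, 13.5 kcal/mol at B3LYP-D3(BJ)/6-31G(d), 15.5 kcal/mol at M06-2X/6-311+G(d,p), 22.0 kcal/mol at ωB97X-D/def2-TZVP and 18.9 kcal/mol at ωB97M-V/def2-TZVP.

Solvent enters at the end, through one continuum treatment for each of two solvents. For the first, at B3LYP-D3(BJ)/def2-SVP, in electronic energy, the SMD (solvation model based on density) continuum model of acetonitrile in place of the gas phase moves the barrier, counted from the separated molecules, by 0.5 kcal/mol: the two values count as about the same. For the second, at B3LYP-D3(BJ)/def2-SVP, in electronic energy, the SMD (solvation model based on density) continuum model of toluene in place of the gas phase moves the barrier, counted from the separated molecules, by 0.1 kcal/mol: the two values count as about the same.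

The path closes with a -20.9 kcal/mol reaction energy between the minima at the two ends of the path, in electronic energy at ωB97M-V/def2-TZVP//B3LYP-D3(BJ)/def2-SVP in the gas phase. The separated molecules have a -29.7 kcal/mol reaction energy between the separate, relaxed molecules of the two sides, in electronic energy at ωB97M-V/def2-TZVP//B3LYP-D3(BJ)/def2-SVP in the gas phase. The blind forecast of -17.0 kcal/mol for the reaction energy in electronic energy between the separate, relaxed molecules of the two sides at ωB97M-V/def2-TZVP//B3LYP-D3(BJ)/def2-SVP in the gas phase came out 12.7 kcal/mol too high.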